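`[H]/[N:2]=[C:3](\C=C)[CH:9](O)[C:7](=O)O`

The reactant carries a vinyl group, a hydroxyl group and a carboxyl group around a short chain of atoms. C3 bears the vinyl group and is doubly bonded to N2, which holds one hydrogen. The neighbouring carbon C9 bears the hydroxyl group, one hydrogen and the carboxyl group, whose carbon is C7. N2 and C9 are both attached to C3, so they stand two bonds apart.

The step as drawn is `[H]/[N:2]=[C:3](\C=C)[CH:9](O)[C:7](=O)O>>C=C/[C:3]([NH:2][C:7](=O)O)=[CH:9]\O`. On the right-hand side the carboxyl group sits on N2, while C9 keeps its hydroxyl group and its hydrogen. C7-N2 forms and C9-C7 breaks. C3-N2 drops to a single bond, and C9-C3 rises to a double bond. The vinyl group stays on C3, and every hydrogen stays on the atom that bears it in the drawing. At the transition state the reacting atoms C7, C9, C3 and N2 form a ring of four atoms.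

From these structures one would expect a costly shift. The forecaster reasoned that C7 would have to bridge C9 and N2 through that small ring, and that a carboxyl carbon would be no natural migrating group. It expected the step to cost more than a simple addition or a proton transfer. The forecaster thought that the lone pair on N2 would make that atom a reasonable nucleophile toward C7. The hydroxyl group on C9 should help the forming double bond as an enol, and that help should keep the cost from going higher still.

The sequence was expected to start at nitrogen. The forecaster reasoned that the lone pair on N2 would reach C7 first, and that C9-C7 would stretch only then. Since the breaking bond was a strong carbon-carbon single bond, the transition state should sit roughly midway, with attack by nitrogen largely done and cleavage partly done. The forecaster judged that position to be central. It concluded that attack running ahead of cleavage would give a path in two stages.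

The path itself can now be followed from its reactant end. For all that comes next, the level is B3LYP-D3(BJ)/def2-SVP in the gas phase and the energies are given in electronic energy, unless something else is named; a barrier is counted from the minimum at the reactant end of the path. Bond orders are Wiberg bond orders in the IAO basis. The two bonds to watch in the molecule are C7-N2 and C9-C7. 1% into the stretch of the path in which the bonds change, the electronic energy at B3LYP-D3(BJ)/def2-SVP in the gas phase stands at 15.6 kcal/mol above the minimum at the reactant end of the path; C7-N2 is 2.19 Å long (bond order 0.08), C9-C7 is 1.59 Å long (0.87).

The next question is where the saddle point lies. The transition state comes at 44% of the stretch of the path in which the bonds change. For its place on the path, the blind forecast that the transition state would be central holds: judged by how far the bond changes have come, the transition state is central.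

How high is this saddle point? The climb comes out as a 46.8 kcal/mol barrier in electronic energy above the minimum at the reactant end of the path at B3LYP-D3(BJ)/def2-SVP in the gas phase, and beside it stands a 48.7 kcal/mol barrier in electronic energy above the minimum at the reactant end of the path at ωB97M-V/def2-TZVP//B3LYP-D3(BJ)/def2-SVP in the gas phase. The blind forecast of 37.0 kcal/mol for the barrier in electronic energy above the minimum at the reactant end of the path at B3LYP-D3(BJ)/def2-SVP in the gas phase was 9.8 kcal/mol too low.

At the saddle point itself, the two bonds can be set side by side. At the transition state, C7-N2 is further along than C9-C7. Bond by bond, C7-N2 is half changed at 35% of the stretch of the path in which the bonds change, and C9-C7 is half changed at 47% of that stretch. On the sequence of the two bonds, the blind forecast that C7-N2 would change before C9-C7 along the path has the numbers leaning in its favour: they put C7-N2 ahead, though not by enough on every measure for a firm call. The forecast that the path would run in two stages does not hold: the path runs in one stage.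

The remaining look at the molecule belongs to the close of the stretch, where the same two bonds can be read again. 99% into the stretch of the path in which the bonds change, the electronic energy at B3LYP-D3(BJ)/def2-SVP in the gas phase stands at 5.7 kcal/mol above the minimum at the reactant end of the path; C7-N2 is 1.41 Å long (bond order 1.05), C9-C7 is 2.48 Å long (0.02). The point at 99% of that stretch is not the path's end: its energy stands 22.0 kcal/mol above the minimum at the product end of the path. For the step the calculation gives a -16.3 kcal/mol reaction energy in electronic energy between the minima at the two ends of the path at B3LYP-D3(BJ)/def2-SVP in the gas phase.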